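This case is best read from the reactant end of the path, where two separate molecules stand and every bond is as drawn on the left. The reaction, with its reacting atoms labelled, is `O=C(c1ccc([C:8]#[N+:2][S-:7])cc1)C(F)(F)F.C[CH:6]=[CH2:3]>>C[C@H:6]1[C:8](c2ccc(C(=O)C(F)(F)F)cc2)=[N:2][S:7][CH2:3]1`. As drawn, from left to right, this step is a 1,3-dipolar cycloaddition of a nitrile sulfide to an alkene.

The nitrile sulfide, `O=C(c1ccc([C:8]#[N+:2][S-:7])cc1)C(F)(F)F`, carries its reacting chain on a benzene ring: C8 is bonded to a ring carbon and triply bonded to N2, N2 bears a formal positive charge, and S7, bonded to N2, bears a formal negative charge. At the para position of the same ring stands a ketone carbonyl group, which carries a trifluoromethyl group. The alkene, `C[CH:6]=[CH2:3]`, has a double bond between C6 and C3; C6 bears the methyl group and C3 is the terminal methylene carbon.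

The labels on the right-hand side say which bonds are at stake. Two bonds form, C8-C6 and S7-C3. C6-C3 drops to a single bond, and C8-N2, drawn triple on the left, is drawn double on the right. C8 thus ends up bonded to C6 and S7 to C3, so a ring closes. The product, `C[C@@H:6]1[CH2:3][S:7][N:2]=[C:8]1c1ccc(C(=O)C(F)(F)F)cc1`, holds a five-membered ring with one sulfur atom, one nitrogen atom and three carbon atoms. In this ring the methyl group stands on C6 and the aryl ring on C8. The drawing settles the connectivity and nothing further: the height of the path and the place of the transition state on it are left to the calculation.

The level is B3LYP-D3(BJ)/def2-SVP in the gas phase and the energies are given in electronic energy, unless something else is named; a barrier is counted from the complex of the two partners. Bond orders are Wiberg bond orders in the IAO basis. The atoms to look at are C8 and C6, and S7 and C3. 2% into the stretch of the path in which the bonds change, the electronic energy at B3LYP-D3(BJ)/def2-SVP in the gas phase stands at 7.7 kcal/mol above the complex of the two partners; C8-C6 is 2.70 Å long (bond order 0.05), S7-C3 is 3.02 Å long (0.06).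

Where does the transition state lie? The transition state lies at 37% of the stretch of the path in which the bonds change. How high is that saddle point? The calculation finds a barrier of 12.7 kcal/mol in electronic energy above the complex of the two partners at B3LYP-D3(BJ)/def2-SVP in the gas phase. Beside it stands a barrier of 15.2 kcal/mol in electronic energy above the complex of the two partners at ωB97M-V/def2-TZVP//B3LYP-D3(BJ)/def2-SVP in the gas phase. How far have the bond changes come there? Judged by how far the bond changes have come, the transition state is early. The path runs in one stage.

The atoms to return to are C8, C6, S7 and C3. 50% into the stretch of the path in which the bonds change, the electronic energy at B3LYP-D3(BJ)/def2-SVP in the gas phase stands at 10.5 kcal/mol above the complex of the two partners; C8-C6 is 2.10 Å long (bond order 0.48), S7-C3 is 2.62 Å long (0.43).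

At 50% of that stretch the path is not yet at its end: the energy there lies 48.7 kcal/mol above the minimum at the product end of the path. The calculation gives a reaction energy of -38.2 kcal/mol in electronic energy between the minima at the two ends of the path at B3LYP-D3(BJ)/def2-SVP in the gas phase. B3LYP-D3(BJ)/def2-SVP puts this step's reaction energy too high: on the same geometries ωB97M-V/def2-TZVP gives -48.5 kcal/mol.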